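The bonds to make and to break can be read off the atom labels in this drawing: `FC(F)(F)[C:7]#[N+:8][S-:4].FC(F)(F)/[N:5]=[CH:6]/c1ccccc1>>FC(F)(F)[C:7]1=[N:8][S:4][C@H:6](c2ccccc2)[N:5]1C(F)(F)F`. As drawn, from left to right, this step is a 1,3-dipolar cycloaddition of a nitrile sulfide to an imine.

C7-N5 and S4-C6 are the two new bonds, and neither has any link on the left-hand side to start from. No drawn connection between two atoms is cut outright. What gives way is multiple bonding. C7-N8 is triple on the left and drops to a double bond. N5-C6 drops to a single bond.

Two molecules stand on the left. One is the nitrile sulfide, a short chain of C7, N8 and S4, with a trifluoromethyl group on C7, a formal positive charge on N8 and a formal negative charge on S4. The other is the imine. Its nitrogen, N5, carries a trifluoromethyl group, and its carbon, C6, carries a hydrogen and a phenyl ring.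

One molecule stands on the right, a ring of five atoms running C7, N8, S4, C6, N5 and back to C7. It carries no formal charges. The two trifluoromethyl groups now sit on neighbouring ring atoms, C7 and N5. N5 has three single bonds and no hydrogen. S4 has two neighbours, N8 and C6. C6 has four different partners, namely S4, N5, the phenyl ring and a hydrogen, which makes it a stereocentre, and the product is drawn as one of its two mirror forms.

By reaction energy is meant the difference between the separate, relaxed molecules of the two sides; both levels are run on one set of geometries, from B3LYP-D3(BJ)/def2-SVP; the energies are electronic, in the gas phase. At M06-2X/def2-TZVP this step's reaction energy is -41.4 kcal/mol; at ωB97M-V/def2-TZVP it is -46.3 kcal/mol; the shift is -4.9 kcal/mol. Within the class, over 69 counted steps, the median shift is -4.5 kcal/mol, with eight of ten between -5.3 kcal/mol and -3.7 kcal/mol; this step is among those counted and lies inside that span. For a further step in this class, take 4.5 kcal/mol off the value at M06-2X/def2-TZVP, and the result estimates that step's reaction energy at ωB97M-V/def2-TZVP, allowing 0.8 kcal/mol (how far that span reaches from its median); the margin is on the shift between the two levels alone, not on how accurate either level is. This step by the rule: -41.4 kcal/mol less 4.5 kcal/mol comes to -45.9 kcal/mol; the calculation at ωB97M-V/def2-TZVP has -46.3 kcal/mol; the two values lie 0.4 kcal/mol apart, inside the margin.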